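In `n1(nnc2c(Nc3ccc(N)cc3)nc[n:3]c21)Cc1c(cccc1)Cl.[CH3:2][Br:6]>>n1nc2c(nc[n+:3](c2n1Cc1c(cccc1)Cl)[CH3:2])Nc1ccc(N)cc1.[Br-:6]` two bonds change: N3-C2 forms and C2-Br6 breaks. In kind, the step is an SN2 attack on an alkyl halide by a pyridine-type nitrogen. In the substrate N3 is a ring nitrogen that bears no substituent and no formal charge, and in the bromomethane C2 carries three hydrogens and Br6. In the product N3 carries the methyl group and a formal positive charge, and Br6 stands alone as bromide, so two neutral reactants give a cation and an anion. How high is the saddle point of this step, which kind of energy is quoted, and from which zero is the count made? Throughout, the zero is the separated molecules, with gas-phase electronic energy, unless noted. Energies and structures are those of OrbMol v2 (a neural network potential). The saddle point of the step carries a 28.9 kcal/mol barrier above the separate molecules, in electronic energy. The treatment of low modes after Grimme gives each vibration an entropy between that of a harmonic oscillator and that of a free rotor, closer to the rotor the softer the vibration, and keeps zero-point energy and enthalpy harmonic. Free energy is the next kind to place. The barrier counted from the separate molecules grows by 12.9 kcal/mol when free energy (Grimme's treatment of low modes, 1 atm and 298 K) is used instead of electronic energy. The saddle point then stands at a 41.8 kcal/mol barrier above the separate molecules, in free energy. What of the zero? The two reactants can also be taken as a bound pair, a minimum of its own. The same saddle point then carries a 32.2 kcal/mol barrier above the complex of the two partners, in electronic energy. From the partners' complex the electronic barrier is 3.3 kcal/mol higher than from the separated molecules. Free energy gives for this pair a 34.5 kcal/mol barrier above the complex of both partners, in free energy. The barrier comes from a single starting conformer. The potential was trained to match ωB97M-V in def2-TZVPD.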